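Which bonds have to be made and broken in `CC(C)C/[C:3]([CH3:4])=[CH:6]/[CH:2]=[O:7]>>CC(C)C[C:3](=[CH2:4])/[CH:6]=[CH:2]\[OH:7]`? H4-O7 forms and H4-C4 breaks. The hydrogen H4 passes from the methyl carbon C4 to the carbonyl oxygen O7.

The step drawn here, read from left to right, is a [1,5] sigmatropic shift of hydrogen from a methyl group, cis to the carbonyl group, to the oxygen of an enone or enal, giving a dienol.

What does the reactant carry at these atoms? The enal `[CH3:4]/[C:3](=[CH:6]\[CH:2]=[O:7])CC(C)C` has C2 as its aldehyde carbon, bearing O7 and one further hydrogen, and C2 is joined to C6, a methine carbon double-bonded to C3. C3 bears the methyl group C4 and an isobutyl group.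

What is new in the dienol `[CH2:4]=[C:3](/[CH:6]=[CH:2]\[OH:7])CC(C)C`? C4-C3 and C6-C2 each rise to a double bond, and C3-C6 and C2-O7 each drop to a single bond. C4 is now a methylene end, and O7 bears the former H4 as a hydroxyl group.

Gas phase, electronic energies, barriers from the reactant at its lowest located minimum; the geometries come from B3LYP-D3(BJ)/def2-SVP. Between B3LYP-D3(BJ)/def2-SVP and ωB97M-V/def2-TZVP this step's barrier moves by +2.1 kcal/mol: from 27.5 kcal/mol to 29.6 kcal/mol. For that change the class's median is +2.9 kcal/mol over 225 steps computed alike; eight of ten lie between +2.1 kcal/mol and +3.7 kcal/mol; this step lies at the lower edge of that span. For a next step computed alike expect the barrier at ωB97M-V/def2-TZVP within 0.8 kcal/mol of its barrier at B3LYP-D3(BJ)/def2-SVP plus the class's median: in the class itself that held for eight of ten or more of the steps. With nothing added this step's barriers at B3LYP-D3(BJ)/def2-SVP and at ωB97M-V/def2-TZVP lie 2.1 kcal/mol apart; counting the median in, the sum is 30.4 kcal/mol, the distance 0.8 kcal/mol: within the allowance. This step belongs to the 225 steps counted.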